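`CC(=O)OC[C@:1]1([F:3])[N:2]=[N:6]1>>CC(=O)OC[C:1][F:3].[N:2]#[N:6]`

`N#CC[C@:1]1([F:3])[N:2]=[N:6]1>>N#CC[C:1][F:3].[N:2]#[N:6]`

The two reactions drawn here belong to one class: read from left to right, each is a loss of dinitrogen from a diazirine to a carbene.

One group is swapped between the two starting materials: the acetoxy member carries an acetoxy group where the cyano member carries a cyano group. That group is bonded to a methylene carbon, and the methylene carbon is bonded to C1, so the group sits one carbon away from the ring, on no atom that changes its bonds. The rest of the drawing is common to both. Each molecule is a diazirine, a three-membered ring of C1, N2 and N6 with a double bond between the two nitrogens. C1 also bears F3. In each reaction two bonds break, C1-N2 and C1-N6, and the drawing shows no new bond between separate atoms. N2 and N6 leave as dinitrogen, joined by a triple bond. The other product is the carbene, where C1 keeps F3 and the methylene carbon.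

The level B3LYP-D3(BJ)/def2-SVP and the gas phase hold for every barrier here; two barriers that lie 1.0 kcal/mol or less apart count as too close to call; for either member a barrier is the height above the reactant at its lowest located minimum; no structure is optimised anew for the other kind of energy: geometries and harmonic frequencies are those of B3LYP-D3(BJ)/def2-SVP; the zero-point-corrected energy is the electronic energy plus the zero-point energy of the harmonic vibrations. The acetoxy member's barrier stands at 34.4 kcal/mol and the cyano member's at 36.3 kcal/mol in electronic energy; the gap is 1.9 kcal/mol, and the lower barrier is the acetoxy member's. In the zero-point-corrected energy the barrier is 32.0 kcal/mol for the acetoxy member and 34.1 kcal/mol for the cyano member; between the two lies a gap of 2.1 kcal/mol, the acetoxy member being the lower. From electronic energy to the zero-point-corrected energy the acetoxy member's barrier moves by -2.4 kcal/mol and the cyano member's by -2.2 kcal/mol; the cyano member's barrier less the acetoxy member's makes a gap of +1.9 kcal/mol before the change and of +2.1 kcal/mol after, a move of 0.2 kcal/mol. Taking the counted pairs of the class together, 102 pairs of 78 reactions, the median size of a barrier's move is 2.3 kcal/mol, that of a gap's move 0.1 kcal/mol; 0.2 kcal/mol or less holds for eight of ten gaps; among the 60 pairs with a called gap in electronic energy the order is the same in the zero-point-corrected energy for 58, the other way round for none and too close to call for 2; the count holds this pair too. If a further pair of this class is in question, what the gap is in electronic energy serves as the estimate in the zero-point-corrected energy, and 0.2 kcal/mol is what eight of ten keep within; a barrier by itself moves by 2.3 kcal/mol in the median, at least twice as far as a gap (0.1 kcal/mol); these numbers leave aside how near the harmonic treatment comes to the truth. This pair's own move of the gap, 0.2 kcal/mol, lies within the 0.2 kcal/mol of eight in ten; and the order stands: the lower barrier is the acetoxy member's in electronic energy and in the zero-point-corrected energy.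

How often such an estimate holds was counted on some computed cases of the class; for further cases it may hold less often.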